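Which bonds have to be made and broken to get from the left side to the right side of `C[C:8](=[O:4])[C:5](c1ccncc1)=[C:6]=[O:10].C[C:7]#[CH:9]>>C[c:8]1[o:4][cH:9][c:7](C)[c:6](=[O:10])[c:5]1-c1ccncc1`?

As drawn, from left to right, this step is a [4+2] cycloaddition of an alpha-oxoketene with an alkyne to a 4H-pyran-4-one.

What does the oxoketene bring to the step? Its backbone is a chain of three carbons, C8, C5 and C6. C8 carries a methyl group and is doubly bonded to the oxygen O4, which makes it a ketone carbon. C5, in the middle, carries a pyridine ring, attached through the ring carbon opposite the nitrogen, and is doubly bonded to C6. C6 is the central carbon of the ketene unit, with a double bond to O10 as well.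

What does the alkyne bring? It is propyne: C7 carries a methyl group, C9 carries a hydrogen, and a triple bond joins the two.

Which bonds are new? Two bonds form. O4-C9 joins the ketone oxygen to the alkyne carbon that bears the hydrogen, and C6-C7 joins the ketene carbon to the alkyne carbon that bears the methyl group. No bond breaks outright.

Which bonds change as drawn? O4-C8 drops to a single bond, and so does C5-C6. C8-C5 rises to a double bond. C9-C7 goes from a triple bond to a double bond. C6-O10 is drawn double on both sides.

What is new in the product? It has a six-membered ring with O4 as its ring oxygen and C6 as its ring carbonyl carbon, bearing O10. The two methyl groups, the pyridine ring and the hydrogen stay on the atoms that carried them.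

Geometries from B3LYP-D3(BJ)/def2-SVP; on them electronic energies in the gas phase, barriers from the separated molecules. At M06-2X/def2-TZVP this step's barrier is 26.1 kcal/mol, at ωB97M-V/def2-TZVP 24.5 kcal/mol: a move by -1.6 kcal/mol. Its class, 47 steps computed alike, has a median of -0.8 kcal/mol for that change, with eight of ten from -1.6 kcal/mol to -0.2 kcal/mol: this step lies at the lower edge of that span. What to allow for on a next step of this class computed alike: 0.8 kcal/mol around the barrier at M06-2X/def2-TZVP with the class's median added, as in eight of ten or more of these steps. For this step too the sum came within the allowance: 25.3 kcal/mol, 0.8 kcal/mol from its barrier at ωB97M-V/def2-TZVP.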